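Student: When someone quotes "the barrier" for this azide adding to the alkene, which number do they mean?

Tutor: Start with the drawn structures. The azide `N#CC[N:7]=[N+:8]=[N-:6]` carries a cyanomethyl group on N7, while N6 is the free end of the three-nitrogen chain. The alkene `CC(C)C[CH:4]=[CH2:1]` has a bare methylene end, C1, and an isobutyl group on C4. N7-C1 forms and N6-C4 forms, so a ring closes, and the product `CC(C)C[C@@H:4]1[N:6]=[N:8][N:7](CC#N)[CH2:1]1` is a ring of five atoms that keeps a nitrogen-nitrogen double bond.

Before any number, consider what one would expect from the structures alone. The forecaster reasoned that the cyanomethyl group would pull electron density out of the azide and should help the barrier down a little. It thought the isobutyl group, branching away from C4, should offer scant resistance. The forecaster argued that both partners would still have to distort, the azide by bending and the alkene by pyramidalising, so the addition should be among the slower of its family. For the reaction energy, the forecaster reasoned that two new sigma bonds would be paid for with two pi bonds, and that the weak nitrogen-nitrogen single bond in the ring should limit the energy released.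

Now a convention is needed: unless something else is named, an energy here is an electronic energy at ωB97M-V/def2-TZVP on geometries from B3LYP-D3(BJ)/def2-SVP in the gas phase, and a barrier is counted from the separated molecules. At the saddle point, keeping the structures of the saddle point and of the minima on both sides as B3LYP-D3(BJ)/def2-SVP gave them, the barrier in electronic energy above the separated molecules in the gas phase is 11.7 kcal/mol at B3LYP-D3(BJ)/def2-SVP, 14.7 kcal/mol at PBE0-D3(BJ)/def2-TZVP, 15.8 kcal/mol at ωB97X-D/def2-SVP and 17.7 kcal/mol at ωB97M-V/def2-TZVP. On the height of the climb, the blind forecast of 22.0 kcal/mol for the barrier in electronic energy above the separated molecules at ωB97M-V/def2-TZVP//B3LYP-D3(BJ)/def2-SVP in the gas phase came out 4.3 kcal/mol too high. The blind forecast of -26.0 kcal/mol for the reaction energy in electronic energy between the separate, relaxed molecules of the two sides at ωB97M-V/def2-TZVP//B3LYP-D3(BJ)/def2-SVP in the gas phase came out 9.1 kcal/mol too high.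

That was the bare electronic energy, and the kinds of energy come next. With vibrations in their ground states, going from electronic energy to electronic energy with zero-point energy at B3LYP-D3(BJ)/def2-SVP in the gas phase raises the barrier, counted from the separated molecules, by 1.3 kcal/mol. The enthalpy of activation is the difference in heat content between the saddle point and the starting molecules, thermal energy included. For this step, going from electronic energy to enthalpy at B3LYP-D3(BJ)/def2-SVP in the gas phase moves the barrier, counted from the separated molecules, by 0.7 kcal/mol, which counts as about the same. The free energy comes after that: going from electronic energy to free energy (harmonic, 1 atm) at B3LYP-D3(BJ)/def2-SVP in the gas phase raises the barrier, counted from the separated molecules, by 14.1 kcal/mol. With the other treatment of the low modes, going from electronic energy to free energy (low modes after Grimme, 1 atm) at B3LYP-D3(BJ)/def2-SVP in the gas phase raises the barrier, counted from the separated molecules, by 14.9 kcal/mol. Changing the standard state as well, the calculation arrives at a barrier in free energy (low modes after Grimme, 1 M) above the separated molecules at ωB97M-V/def2-TZVP//B3LYP-D3(BJ)/def2-SVP in the gas phase that comes to 30.8 kcal/mol.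

Last, the level of theory on the same geometries. For one of them, set against B3LYP-D3(BJ)/def2-SVP, PBE0-D3(BJ)/def2-TZVP//B3LYP-D3(BJ)/def2-SVP raises the barrier, counted from the separated molecules, by 3.1 kcal/mol, both in electronic energy in the gas phase. For another, set against B3LYP-D3(BJ)/def2-SVP, ωB97X-D/def2-SVP//B3LYP-D3(BJ)/def2-SVP raises the barrier, counted from the separated molecules, by 4.2 kcal/mol, both in electronic energy in the gas phase.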